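`FC(F)(F)c1ccc([CH2:11]/[CH:7]=[CH:1]\[CH:6]=[CH:4]/[CH:9]=[CH2:10])cc1>>FC(F)(F)c1ccc(/[CH:11]=[CH:7]/[CH:1]=[CH:6]\[CH:4]=[CH:9]/[CH3:10])cc1`

`CC(C)(C)[CH2:11]/[CH:7]=[CH:1]\[CH:6]=[CH:4]/[CH:9]=[CH2:10]>>CC(C)(C)/[CH:11]=[CH:7]/[CH:1]=[CH:6]\[CH:4]=[CH:9]/[CH3:10]`

Taken from left to right as drawn, the one reaction is a [1,7]-sigmatropic hydrogen shift and so is the other.

Same skeleton in both reactions: an open chain of seven carbons, running C11, C7, C1, C6, C4, C9, C10, with one substituent on C11. Left-hand side of the 4-(trifluoromethyl)phenyl member and of the tert-butyl member alike: C11 is a saturated carbon carrying H11, a second hydrogen and the substituent, and C10 is a methylene end. Right-hand side, again for both: the former H11 sits on C10, which is now a methyl end, and C11 is a doubly bonded carbon carrying one hydrogen and the substituent.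

Bond by bond, for both reactions at once: H11-C10 forms and H11-C11 breaks. C11-C7, C1-C6 and C4-C9 each rise to a double bond. C7-C1, C6-C4 and C9-C10 each drop to a single bond.

The one group that differs is the substituent on C11. In the 4-(trifluoromethyl)phenyl member it is a 4-(trifluoromethyl)phenyl group, bonded to C11 through the ring carbon para to the trifluoromethyl group. In the tert-butyl member it is a tert-butyl group, bonded to C11 through its quaternary carbon. On the left-hand and the right-hand side of each reaction the group stands directly on C11, an atom whose bonds change, at the opposite end of the chain from C10.

Reaction energies are ranked with their signs, the more negative being the lower, and not ranked at 1.0 kcal/mol or less apart; the four reaction energies are electronic energies, computed for the gas phase; either member's reaction energy is a difference between the reactant and the product, each at its lowest located minimum: right-hand side less left-hand side; structures are not part of the comparison: reactants and products are those optimised at B3LYP-D3(BJ)/def2-SVP for both levels.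

The reaction energies at B3LYP-D3(BJ)/def2-SVP are -7.7 kcal/mol (the 4-(trifluoromethyl)phenyl member) and -2.5 kcal/mol (the tert-butyl member): a difference of 5.2 kcal/mol, and the 4-(trifluoromethyl)phenyl member lies lower.

At ωB97M-V/def2-TZVP the reaction energy of the 4-(trifluoromethyl)phenyl member is -4.6 kcal/mol and that of the tert-butyl member -1.9 kcal/mol; the difference comes to 2.7 kcal/mol, and the lower value belongs to the 4-(trifluoromethyl)phenyl member.

The difference, the tert-butyl member's reaction energy less the 4-(trifluoromethyl)phenyl member's, is itself a reaction energy: that of a formal exchange, the tert-butyl member's reaction run forwards and the 4-(trifluoromethyl)phenyl member's run backwards.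

Putting ωB97M-V/def2-TZVP in place of B3LYP-D3(BJ)/def2-SVP shifts the 4-(trifluoromethyl)phenyl member's reaction energy by +3.1 kcal/mol and the tert-butyl member's by +0.6 kcal/mol; the difference reads +5.2 kcal/mol at B3LYP-D3(BJ)/def2-SVP and +2.7 kcal/mol at ωB97M-V/def2-TZVP and so changes by 2.5 kcal/mol.

The count for this class covers 164 pairs built from 66 reactions: the median shift of a reaction energy is 0.7 kcal/mol in size, the median change of a difference 1.2 kcal/mol; eight in ten differences change by 2.3 kcal/mol or less; a lower member can be named at B3LYP-D3(BJ)/def2-SVP in 96 pairs: at ωB97M-V/def2-TZVP the same member is lower in 80, the other in none, and the call is too close in 16; this pair was itself counted.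

Looking ahead to the next pair of this class, the difference at ωB97M-V/def2-TZVP can be put equal to the one at B3LYP-D3(BJ)/def2-SVP, a rule that is off by 2.3 kcal/mol or less eight times out of ten; the lower member stays the lower in 80 of 96 pairs that can be ranked; single reaction energies are shifted no more than differences in this class: 0.7 kcal/mol against 1.2 kcal/mol in the median; the accuracy of either level is not what these counts test.

Held against that rule, this pair's difference changes by 2.5 kcal/mol, outside the rule's 2.3 kcal/mol; the ranking is the same both times: the 4-(trifluoromethyl)phenyl member lies lower at B3LYP-D3(BJ)/def2-SVP and at ωB97M-V/def2-TZVP.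

How often such an estimate holds was counted on some computed cases of the class; for further cases it may hold less often.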